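I start with the forecaster's first look at the drawing: `C[Si](C)(C)C[C:1](=[CH2:5])[CH2:3][O:6][C:9]#[N:4]>>C[Si](C)(C)C[C:1]([CH2:5][N:4]=[C:9]=[O:6])=[CH2:3]`. The forecaster thought of one cyclic move through six atoms and no intermediate. As drawn, from left to right, this step is a [3,3]-sigmatropic rearrangement of an allylic cyanate or thiocyanate to an isocyanate or isothiocyanate.

Now I read the drawing for myself, atom by atom. C3 carries O6. O6 is joined to C9, and C9 is triple-bonded to N4. C3 is also joined to C1, and C1 is double-bonded to C5. C1 is the central carbon of that three-carbon unit. The trimethylsilylmethyl group stands on C1. That is the left side done.

On the right side, N4 is bonded to C5, and O6 is bonded to C9 alone. One bond forms and one breaks. N4-C5 is the new bond. O6-C3 is lost. The rest is a shift of multiple bonds. C3-C1 rises to a double bond, and C1-C5 drops to a single bond. C9-O6 rises to a double bond, and N4-C9 drops to a double bond. The silyl group takes no part in any of these changes as drawn. I commit to that reading.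

Next comes the forecaster's reasoning on the height of the barrier. The forecaster reasoned that the driving force should be large. The forecaster argued that the isocyanate with its two cumulated double bonds should be much more stable than the cyanate. The forecaster judged that N4 should be a good nucleophilic end for the new bond. The forecaster reasoned that the silyl group on C1 should help only slightly. The forecaster concluded with one figure for the barrier.

The look of the transition state came from the same reasoning. The forecaster reasoned that a strongly downhill step should have an early transition state. The forecaster expected O6-C3 to be only moderately stretched there. The forecaster expected N4-C5 to be still long. The forecaster pictured the two fragments as loosely associated. The forecaster guessed a figure for each of these two lengths.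

Now I turn to the calculation, and I fix the terms before any energy. Unless the sentence names something else, read every energy as free energy (low modes after Grimme, 1 atm) at ωB97M-V/def2-TZVP on geometries from B3LYP-D3(BJ)/def2-SVP in the gas phase and every barrier as measured from the reactant at its lowest located minimum.

I take the two ends of the step to begin with. The calculation puts them at a reaction energy of -27.0 kcal/mol in free energy (low modes after Grimme, 1 atm) between the reactant and the product, each at its lowest located minimum at ωB97M-V/def2-TZVP//B3LYP-D3(BJ)/def2-SVP in the gas phase.

Now the hill between them. The path passes over a 19.4 kcal/mol barrier in free energy (low modes after Grimme, 1 atm) above the reactant at its lowest located minimum at ωB97M-V/def2-TZVP//B3LYP-D3(BJ)/def2-SVP in the gas phase. The blind forecast of 20.5 kcal/mol for the barrier in free energy (low modes after Grimme, 1 atm) above the reactant at its lowest located minimum at ωB97M-V/def2-TZVP//B3LYP-D3(BJ)/def2-SVP in the gas phase turned out 1.1 kcal/mol too high, which counts as a hit.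

Then the geometry, one bond at a time. I open with the breaking bond. The reactant has O6-C3 measuring 1.48 Å at the reactant end of the path, and the optimised saddle structure has O6-C3 measuring 2.05 Å at the transition state. The forecast of 1.95 Å for O6-C3 turned out 0.10 Å too short, which counts as a hit.

The forming bond is my next stop. The product has N4-C5 measuring 1.45 Å at the product end of the path, and the computed saddle structure has N4-C5 measuring 2.46 Å at the transition state. The forecast of 2.30 Å for N4-C5 turned out 0.16 Å too short.

Lengths alone do not tell me how far each bond has come, so I need bond orders and charges. By bond order is meant the Wiberg bond order in the IAO basis, by charge the IAO charge, at B3LYP-D3(BJ)/def2-SVP.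

I stay at the saddle point for the two bonds that form and break. There I find N4-C5 with a bond order of 0.18 at the transition state and O6-C3 with a bond order of 0.34. The carbon skeleton carries C3-C1 with a bond order of 1.37 and C1-C5 with a bond order of 1.54. Around C9 I find C9-O6 with a bond order of 1.51 and N4-C9 with a bond order of 2.39.

Now the charges, each atom at both points. The nitrogen goes with N4 with a charge of -0.32 e at the reactant end of the path and N4 with a charge of -0.40 e at the transition state. The oxygen goes with O6 with a charge of -0.29 e at the reactant end of the path and O6 with a charge of -0.38 e at the transition state. The carbon that holds the oxygen in the drawing goes with C3 with a charge of -0.04 e at the reactant end of the path and C3 with a charge of -0.11 e at the transition state. The carbon that receives the nitrogen goes with C5 with a charge of -0.29 e at the reactant end of the path and C5 with a charge of -0.16 e at the transition state.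

How far has each of the two bonds travelled? N4-C5 has made 18% of its change in bond order. O6-C3 has made 60% of its change in bond order. On average the two forming and breaking bonds stand at 39% of their change in bond order.

I set the two side by side. At the transition state, O6-C3 is further along than N4-C5.

How many stages does the path have? Along the path the bonds change in one stage.

One question remains: where does the saddle point stand between the two ends? The blind forecast that the transition state would be early holds: this is an early transition state.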